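For the step `C[CH:3]=[N+:5]=[N-:1].CS[C:8]1=[CH:7]C(=O)C=CC1=O>>CS[C@@:8]12C(=O)C=CC(=O)[C@@H:7]1[N:1]=[N:5][C@@H:3]2C`, what happens to the bonds, and how high is the barrier?

As drawn, C3 carries a methyl group and a hydrogen and is bonded to N5, the central nitrogen of the chain, with N1 at its end. C8 carries a methylthio group and C7 a hydrogen; each of the two stands next to a carbonyl carbon in a six-membered ring. As drawn, from left to right, this step is a 1,3-dipolar cycloaddition of a diazo compound to an alkene. Partner A is `C[CH:3]=[N+:5]=[N-:1]`, which bears N1, C3 and N5, and partner B is `CS[C:8]1=[CH:7]C(=O)C=CC1=O`, which bears C7 and C8.

Two bonds form, C3-C8 and N1-C7, and these close a new ring of five atoms through C3, N5, N1, C7 and C8. C8-C7 drops to a single bond, and so does C3-N5.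

How long are the two new contacts at the transition state? The optimised structure has 2.18 Å for C3-C8 and 2.22 Å for N1-C7 at the transition state. The charges are IAO charges and the bond orders are of Wiberg's kind, in the IAO basis, at B3LYP-D3(BJ)/def2-SVP. With that, how far has each new bond come? C3-C8 has covered 41% of the way to its product bond order at the transition state, and N1-C7 has covered 33% of the way to its product bond order. Of the two bonds that end single, the saddle point has C3-N5 with a bond order of 1.24 and C8-C7 with a bond order of 1.40. Where between reactants and product does this structure lie? On average the two forming bonds stand at 37% of their change in bond order, and the transition state is early. Does the path pass through an intermediate on the way? The path runs in one stage.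

Which partner gives electrons to the other? Partner A has given up 0.24 e of charge at the transition state, and partner B has taken up 0.24 e of charge at the transition state. And the frontier orbitals? The gap from the HOMO of partner A to the LUMO of partner B at B3LYP-D3(BJ)/def2-SVP, 2.1 eV, is smaller than the gap from the HOMO of partner B to the LUMO of partner A at B3LYP-D3(BJ)/def2-SVP, 5.3 eV.

Then the energies. What follows is electronic energy at ωB97M-V/def2-TZVP on geometries from B3LYP-D3(BJ)/def2-SVP in the gas phase, with each barrier counted from the separated molecules, wherever nothing else is named. How high is the barrier? The calculation gives a 5.9 kcal/mol barrier at ωB97M-V/def2-TZVP//B3LYP-D3(BJ)/def2-SVP in the gas phase, in electronic energy, above the separated molecules. What does it cost to bend each partner into shape, and what comes back from their contact? The 19.8 kcal/mol of electronic energy to distort partner A, the 13.0 kcal/mol of electronic energy to distort partner B and the electronic interaction energy of -28.8 kcal/mol between them add up to the barrier of 4.0 kcal/mol in electronic energy above the separated molecules at B3LYP-D3(BJ)/def2-SVP in the gas phase. Where does the step end? The calculation closes it with a reaction energy of -31.7 kcal/mol at ωB97M-V/def2-TZVP//B3LYP-D3(BJ)/def2-SVP in the gas phase, in electronic energy, between the separate, relaxed molecules of the two sides.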